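`C/[C:10]([CH:4]=[CH2:8])=[CH:11]/[CH:1]=[CH:7]\[CH3:3]>>C[C:10](=[CH:4]/[CH3:8])/[CH:11]=[CH:1]\[CH:7]=[CH2:3]`

`CC(C)(C)O/[C:10]([CH:4]=[CH2:8])=[CH:11]/[CH:1]=[CH:7]\[CH3:3]>>CC(C)(C)O[C:10](=[CH:4]/[CH3:8])/[CH:11]=[CH:1]\[CH:7]=[CH2:3]`

As drawn, from left to right, either reaction is a [1,7]-sigmatropic hydrogen shift.

Both reactions run on the same chain of seven carbon atoms, in the order C8, C4, C10, C11, C1, C7, C3, and this chain holds three double bonds alternating with single bonds: C4-C8, C11-C10 and C7-C1. C8 is a methylene end. C3 is a saturated end with three hydrogens, H3 among them. In each reaction H3 passes from one end of the chain to the other: the bond H3-C8 forms and the bond H3-C3 breaks. Along the chain, C3-C7, C1-C11 and C10-C4 each rise to a double bond, while C7-C1, C11-C10 and C4-C8 each drop to a single bond. The one group that differs stands on C10: the methyl member carries a methyl group there, and the tert-butoxy member a tert-butoxy group, bound to C10 through its oxygen atom. C10 holds neither bond to H3 and is not next to an atom that does. C4 stands between C10 and C8; C11, C1 and C7 stand between C10 and C3. Each product is again a triene on the same chain, with C8 as the saturated end, C3 as a methylene end, and the member's group still on C10.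

At 1.0 kcal/mol or less a gap counts as too close to call; both members' barriers are counted from the reactant at its lowest located minimum; the barriers are given in electronic energy, in the gas phase; no structure is optimised anew for either level: the geometries are those of B3LYP-D3(BJ)/def2-SVP. The methyl member's barrier stands at 28.9 kcal/mol and the tert-butoxy member's at 27.1 kcal/mol at M06-2X/def2-TZVP: the tert-butoxy member has the lower barrier, by 1.8 kcal/mol. For the methyl member the barrier at ωB97M-V/def2-TZVP is 30.2 kcal/mol, for the tert-butoxy member it is 28.4 kcal/mol; between the two lies a gap of 1.8 kcal/mol, the tert-butoxy member being the lower. Set against M06-2X/def2-TZVP, ωB97M-V/def2-TZVP moves the methyl member's barrier by +1.3 kcal/mol and the tert-butoxy member's by +1.3 kcal/mol; the gap, the tert-butoxy member's barrier less the methyl member's, stays at -1.8 kcal/mol: unchanged to the tenth. Taking the counted pairs of the class together, 165 pairs of 68 reactions, 1.4 kcal/mol is the median size of a barrier's move and 0.2 kcal/mol that of a gap's; eight of ten gaps move by 0.4 kcal/mol or less; the order that is called at M06-2X/def2-TZVP, in 98 pairs, stands at ωB97M-V/def2-TZVP in 88, is turned round in none and is too close to call in 10; the class's count takes in this pair too. When a further pair of the class is taken up, what the gap is at M06-2X/def2-TZVP serves as the estimate at ωB97M-V/def2-TZVP, and eight of ten stay within 0.4 kcal/mol of that; a single barrier is another matter: its median move, 1.4 kcal/mol, is at least twice the gap's, 0.2 kcal/mol; these numbers leave aside how near either level comes to the truth. For this pair the gap's move is 0.0 kcal/mol: within the 0.4 kcal/mol that covers eight cases of ten; the order of the two holds, with the tert-butoxy member the lower at M06-2X/def2-TZVP as at ωB97M-V/def2-TZVP.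

How often such an estimate holds was counted on some computed cases of the class; for further cases it may hold less often.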